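Bonds to make and break, labels as in `C[N+:3]([C-:7](C1CCCC1)[CH:4]=[CH2:1])=[CH2:9]>>C[N:3]1[C:7](C2CCCC2)=[CH:4][CH2:1][CH2:9]1`: C9-C1 is the one bond that forms, and none breaks as drawn. The step drawn here, read from left to right, is a 1,5-electrocyclisation of a C-vinyl azomethine ylide. The reactant is an open chain of five atoms, running C9, N3, C7, C4, C1. Both ends are methylene carbons: C9 is double-bonded to N3, and C1 is double-bonded to C4. N3 carries a methyl group and the formal plus charge. C7 sits between N3 and C4 and carries the formal minus charge and a cyclopentyl group. C4 bears one hydrogen. Joining the two chain ends through C9-C1 closes a five-membered ring. N3-C9 drops to a single bond. C4-C1 drops to a single bond. C7-C4 rises to a double bond. The product is neutral: both formal charges are gone, the ring double bond has C7 at one end, and C7 is bonded to N3. C1 and C9 are now adjacent methylene groups. A barrier is counted from the reactant at its lowest located minimum; no structure was relaxed in a solvent model: each such model acts on the gas-phase geometries as they are; barriers are told in electronic energy, at B3LYP-D3(BJ)/def2-SVP. This step's barrier stands at 10.5 kcal/mol in a conductor-like polarizable continuum model of acetonitrile and at 10.1 kcal/mol in the SMD (solvation model based on density) continuum model of acetonitrile, and the shift is -0.4 kcal/mol. In the class as counted, 169 steps, the shift of the barrier has -0.5 kcal/mol as its median and -0.6 kcal/mol to -0.3 kcal/mol as the span of eight in ten; this step, itself counted, lies within that span. Should a further step of the class come up, the estimate of the barrier in the SMD model of acetonitrile is the value in the conductor-like model of acetonitrile less 0.5 kcal/mol, in most cases within 0.2 kcal/mol, the span's greatest distance from the median; the margin tells how well the one model's barrier can stand in for the other's, nothing on either model's accuracy. On the present step 10.5 kcal/mol less 0.5 kcal/mol comes out at 10.0 kcal/mol; the calculation in the SMD model of acetonitrile gives 10.1 kcal/mol, and that leaves 0.1 kcal/mol, inside the margin; with nothing taken off the gap would be 0.4 kcal/mol.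

How often such an estimate holds was counted on some computed cases of the class; for further cases it may hold less often.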